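`[CuH:4]<-1(<-[C:5]2N(C=CN2c2c(cc(cc2C)C)C)c2c(cc(cc2C)C)C)<-[CH:3](=[CH2:1]1)CNC(=S)N1N=C(c2occc2)C[C@@H]1c1occc1`

The organic partner is a terminal alkene held side-on on Cu4 through C3 and C1, and that is where your question about this step begins: `[CuH:4]<-1(<-[C:5]2N(C=CN2c2c(cc(cc2C)C)C)c2c(cc(cc2C)C)C)<-[CH:3](=[CH2:1]1)CNC(=S)N1N=C(c2occc2)C[C@@H]1c1occc1>>[Cu:4]([C@@H:3](CNC(=S)N1[C@@H](c2occc2)CC(c2ccco2)=N1)[CH3:1])<-[C:5]1N(c2c(cc(C)cc2C)C)C=CN1c1c(cc(cc1C)C)C`. What happens here is an insertion of an alkene into a copper-hydrogen bond that leaves copper on the inner carbon. C1 is the terminal methylene carbon, and C3 carries the chain. That chain ends in a thiourea group with a ring attached, and the drawing leaves this group untouched. Besides the alkene, Cu4 holds H4, the atom that travels. At the start Cu4 bears a dimesityl imidazolylidene carbene, with C5 as the carbene carbon, the ring atom between the nitrogens. In the drawing C1-H4 forms, and Cu4-H4 and Cu4-C1 break. Which carbon takes the copper, and who decided that? The drawing set the direction of addition, the calculation did not find it, and the direction with Cu4 on C1 is not part of this account. Did the sulfur of the thiourea get a turn on copper? No other reactive group of the molecule was examined. Which spin state applies? All three points were treated with paired spins, as a singlet. Now to the shape of the step. The origin of energies and coordinates is the neural network potential OrbMol v2; OrbMol v2 approximates ωB97M-V/def2-TZVPD, and a small network trained at that level on similar steps corrected both geometries and energies. Begin with the atom in motion, and ask what happens to its tie to the metal. Cu4-H4 is 1.57 Å in the first minimum and 1.62 Å in the transition state. Has H4 reached C1 yet? At the saddle point C1-H4 is 1.58 Å. What of the contact between copper and C1? Cu4-C1 is 2.02 Å both in the first minimum and at the transition state. And the old alkene bond? C3-C1 moves from 1.38 Å in the first minimum to 1.45 Å at the saddle point. Does the carbene stay on the metal? At the transition state Cu4-C5 reads 1.90 Å. In the second minimum the drawing has Cu4 joined to C3 and to C5, and C1 has become a methyl group. No bond lengths are given for the end, as too few were checked. The energies come last. Gas-phase electronic energy is meant, counted from the first minimum. This step has a barrier that comes to 16.0 kcal/mol. A single initial conformer underlies the barrier. The end lies 17.3 kcal/mol below the start, which gives a barrier that comes to 33.3 kcal/mol for the way back. Zero-point energy is not part of the electronic energies, and a hydrogen moves in this step. Keep one last limit in view as you read these figures. Just this one step of the cycle was computed.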